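`C=C[C:3]#[N+:2][O-:1].C[C:7](c1ncco1)=[S:6]`

Two small molecules meet in this case, and the groups on their reacting atoms can be read directly from the drawing. On one side, C3 is the carbon of a nitrile oxide unit, joined to N2 and carrying a vinyl group, while O1 is the terminal oxygen bearing the formal negative charge. On the other side, the thiocarbonyl carbon C7 carries a methyl group and an oxazole ring, and S6 is its sulfur. The step as drawn is `C=C[C:3]#[N+:2][O-:1].C[C:7](c1ncco1)=[S:6]>>C=C[C:3]1=[N:2][O:1][C@@:7](C)(c2ncco2)[S:6]1`. As drawn, from left to right, this step is a 1,3-dipolar cycloaddition of a nitrile oxide to a thiocarbonyl group.

Two bonds form, C3-S6 and O1-C7. S6-C7 drops to a single bond, and C3-N2 is drawn triple on the left and double on the right. C3, N2, O1, C7 and S6 make up a five-membered ring in the product, with the vinyl group on C3 and the methyl group and oxazole ring on C7.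

What, then, is meant by the barrier of this step? How high does its saddle point lie, and how far does that figure move with the kind of energy quoted? Every barrier discussed here belongs to the same saddle point.

The level is ωB97M-V/def2-TZVP//B3LYP-D3(BJ)/def2-SVP in the gas phase and the energies are given in electronic energy, unless something else is named; a barrier is counted from the separated molecules. On that footing the discussion starts from a barrier of 4.6 kcal/mol in electronic energy above the separated molecules at ωB97M-V/def2-TZVP//B3LYP-D3(BJ)/def2-SVP in the gas phase. Zero-point vibration is the next term, and the calculation arrives at a barrier of 5.1 kcal/mol in electronic energy with zero-point energy above the separated molecules at ωB97M-V/def2-TZVP//B3LYP-D3(BJ)/def2-SVP in the gas phase. Enthalpy comes next, with a barrier of 4.8 kcal/mol in enthalpy above the separated molecules at ωB97M-V/def2-TZVP//B3LYP-D3(BJ)/def2-SVP in the gas phase.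

The step to free energy is a separate matter: going from electronic energy to free energy (harmonic, 1 atm) at B3LYP-D3(BJ)/def2-SVP in the gas phase raises the barrier, counted from the separated molecules, by 13.1 kcal/mol. The corresponding figure for the saddle point is a barrier of 17.7 kcal/mol in free energy (harmonic, 1 atm) above the separated molecules at ωB97M-V/def2-TZVP//B3LYP-D3(BJ)/def2-SVP in the gas phase.

The treatment of low modes after Grimme gives each vibration an entropy between that of a harmonic oscillator and that of a free rotor, closer to the rotor the softer the vibration, while zero-point energy and enthalpy stay harmonic. Under this treatment the saddle point carries a barrier of 18.4 kcal/mol in free energy (low modes after Grimme, 1 atm) above the separated molecules at ωB97M-V/def2-TZVP//B3LYP-D3(BJ)/def2-SVP in the gas phase.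

The standard state remains to be considered. With the molar standard state, the harmonic treatment gives a barrier of 15.8 kcal/mol in free energy (harmonic, 1 M) above the separated molecules at ωB97M-V/def2-TZVP//B3LYP-D3(BJ)/def2-SVP in the gas phase. The same standard state with low modes after Grimme gives a barrier of 16.5 kcal/mol in free energy (low modes after Grimme, 1 M) above the separated molecules at ωB97M-V/def2-TZVP//B3LYP-D3(BJ)/def2-SVP in the gas phase.

The path closes on the ring product. The geometry level gives a -24.5 kcal/mol reaction energy in electronic energy between the minima at the two ends of the path at B3LYP-D3(BJ)/def2-SVP in the gas phase. The final energies give a -36.6 kcal/mol reaction energy in electronic energy between the minima at the two ends of the path at ωB97M-V/def2-TZVP//B3LYP-D3(BJ)/def2-SVP in the gas phase.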